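`c1ccc([C:7]2=[CH:8][C:6](=[O:1])[C:9](=[O:10])[O:5]2)c(C2OCCO2)c1>>c1ccc([C:7]([CH:8]=[C:6]=[O:1])=[O:5])c(C2OCCO2)c1.[C-:9]#[O+:10]`

`COC(=O)c1ccccc1[C:7]1=[CH:8][C:6](=[O:1])[C:9](=[O:10])[O:5]1>>COC(=O)c1ccccc1[C:7]([CH:8]=[C:6]=[O:1])=[O:5].[C-:9]#[O+:10]`

Read from left to right, both reactions drawn here are of one class: each is a loss of carbon monoxide from a furan-2,3-dione to an alpha-oxoketene.

The 1,3-dioxolan-2-yl member and the methoxycarbonyl member share a five-membered ring of four carbon atoms and one oxygen atom. In that ring O5 links C7 to C9, C9 and C6 are neighbouring carbonyl carbons bearing O10 and O1, and C8, with its one hydrogen, is double-bonded to C7. Two bonds break in each reaction, O5-C9 and C9-C6, and no new bond joins atoms that were apart. C9 leaves the ring with O10 as carbon monoxide, and C9-O10 rises to a triple bond. The remaining chain is open: O5-C7 rises to a double bond, C8-C7 drops to a single bond and C6-C8 rises to a double bond, which gives a ketone at C7 and a ketene unit of C8, C6 and O1. C7 also bears a benzene ring in both reactants. The one changed group sits on that benzene ring, on the carbon adjacent to the one bonded to C7; it stands further off, on no atom that gains or loses a bond and next to none. In the 1,3-dioxolan-2-yl member this group is a saturated five-membered ring with two oxygen atoms, attached through the carbon between them. In the methoxycarbonyl member it is an ester group, with a carbonyl carbon bearing a methoxy oxygen. The benzene ring and this group stand unchanged in the alpha-oxoketene.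

A barrier means, for both members, the height above the reactant at its lowest located minimum; gaps of 1.0 kcal/mol or less are left uncalled; the barriers are given in electronic energy, all of them at B3LYP-D3(BJ)/def2-SVP; one set of geometries, from the gas phase, serves both media. In the gas phase, the 1,3-dioxolan-2-yl member has a barrier of 29.9 kcal/mol and the methoxycarbonyl member one of 27.9 kcal/mol; between the two lies a gap of 2.0 kcal/mol, the methoxycarbonyl member being the lower. The 1,3-dioxolan-2-yl member comes to a barrier of 31.4 kcal/mol in a conductor-like polarizable continuum model of toluene, the methoxycarbonyl member to one of 29.5 kcal/mol; the gap is 1.9 kcal/mol, and the lower barrier is the methoxycarbonyl member's. Set against the gas phase, the conductor-like model of toluene moves the 1,3-dioxolan-2-yl member's barrier by +1.5 kcal/mol and the methoxycarbonyl member's by +1.6 kcal/mol; the gap between the two, counted as the methoxycarbonyl member's barrier less the 1,3-dioxolan-2-yl member's, changes from -2.0 kcal/mol to -1.9 kcal/mol, by 0.1 kcal/mol. Taking the counted pairs of the class together, 365 pairs of 258 reactions, barriers move by 1.6 kcal/mol in the median, gaps by 0.2 kcal/mol, each taken without its sign; in eight of ten pairs the gap moves by 0.5 kcal/mol at most; the order that is called in the gas phase, in 208 pairs, stands in the conductor-like model of toluene in 197, is turned round in none and is too close to call in 11; the count takes in this pair too. If a further pair of this class is in question, the gap in the conductor-like model of toluene is usually found within 0.5 kcal/mol of the gap in the gas phase; against a gap's 0.2 kcal/mol, a barrier's own median move is 1.6 kcal/mol: twice as much or more; what is counted is what the change of medium does to a pair's gap, not the error of the continuum model. The gap of this pair moves by 0.1 kcal/mol, which lies within the 0.5 kcal/mol that covers eight cases of ten; the order of the two holds, with the methoxycarbonyl member the lower in the gas phase as in the conductor-like model of toluene.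

How often such an estimate holds was counted on some computed cases of the class; for further cases it may hold less often.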